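Let us start with what you can read off the two drawings. Take `COC(=O)C[N+:4](=[CH2:7])[O-:6]`. Its nitrogen N4 bears a formal positive charge, and O6, bonded to N4, bears a formal negative one. C7 is a methylene end, double-bonded to N4 and carrying two hydrogens. The third group on N4 is a methylene linked to a methyl ester, so the ester carbon stands one methylene away from N4. Now take `FC(F)C[C:3]#[CH:1]`. Its triple bond joins C3 and C1. C1 is the terminal carbon, with one hydrogen. C3 carries a methylene linked to a carbon with two fluorines, so the fluorine-bearing carbon stands one methylene away from C3.

Put the two side by side and you have the whole step: `COC(=O)C[N+:4](=[CH2:7])[O-:6].FC(F)C[C:3]#[CH:1]>>COC(=O)C[N:4]1[CH2:7][C:3](CC(F)F)=[CH:1][O:6]1`. What sort of step is this? As drawn, from left to right, this step is a 1,3-dipolar cycloaddition of a nitrone to an alkyne.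

Read the labels across the arrow. Two bonds form, C7-C3 and O6-C1: the methylene end C7 goes to the substituted alkyne carbon C3, and O6 goes to the terminal carbon C1. C7-N4 drops to a single bond, and in the drawn ring C3-C1 is a double bond. Walk around that ring: N4, C7, C3, C1, O6 and back to N4, five atoms. The side chain stays on C3, and the ester arm stays on N4. The drawn ring has no formal charge on N4 or O6.

Now you need numbers, and two conventions go with them. The level is B3LYP-D3(BJ)/def2-SVP in the gas phase and the energies are given in electronic energy, unless something else is named; a barrier is counted from the complex of the two partners. Also, the bond orders are of Wiberg's kind, in the IAO basis and the charges are IAO charges.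

Go along the path now, with your eye on the pairs C7 and C3, O6 and C1. At 1% of the stretch of the path in which the bonds change the electronic energy at B3LYP-D3(BJ)/def2-SVP in the gas phase is 7.2 kcal/mol above the complex of the two partners, with C7-C3 at 2.71 Å (bond order 0.06), O6-C1 at 2.46 Å (0.07). Where does the transition state lie? The transition state lies at 39% of the stretch of the path in which the bonds change. How high does it stand? The climb comes out as a barrier of 15.2 kcal/mol at B3LYP-D3(BJ)/def2-SVP in the gas phase, in electronic energy, above the complex of the two partners. Beside that value stands a barrier of 18.5 kcal/mol at ωB97M-V/def2-TZVP//B3LYP-D3(BJ)/def2-SVP in the gas phase, in electronic energy, above the complex of the two partners. How far have the two forming bonds come at the transition state? The two forming bonds have made 30% of their change in bond order at the transition state, on average: by that measure (under 40% early, over 60% late) it is early; where it lies on the way, in per cent of the stretch, is another measure. The path has a single stage.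

Now look once more at C7-C3 and O6-C1. At 99% of the stretch of the path in which the bonds change the electronic energy at B3LYP-D3(BJ)/def2-SVP in the gas phase is 36.1 kcal/mol below the complex of the two partners, with C7-C3 at 1.57 Å (bond order 0.96), O6-C1 at 1.47 Å (0.98). The point at 99% of that stretch is not the path's end: its energy stands 9.6 kcal/mol above the minimum at the product end of the path. The calculation gives a reaction energy of -45.7 kcal/mol at B3LYP-D3(BJ)/def2-SVP in the gas phase, in electronic energy, between the minima at the two ends of the path.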